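The two bonds that have to be broken in `C[C@@:1]12[C@@H](CC#N)C[C@@H:6]([CH:4]=[N:7]1)[N:9]=[N:2]2>>C[C:1]1=[N:7][CH:4]=[CH:6]C[C@@H]1CC#N.[N:9]#[N:2]` are C1-N2 and N9-C6; what has to be made is extra bonding between atoms already joined. As drawn, from left to right, this step is a retro-Diels-Alder loss of dinitrogen from the bicyclic adduct of an azine and an alkene. The reactant `C[C@:1]12[N:7]=[CH:4][C@H:6](C[C@@H]1CC#N)[N:9]=[N:2]2` is a bicycle with C1 and C6 as its bridgeheads, and three two-atom bridges join them: N2 and N9, linked by a double bond; N7 and C4, also linked by a double bond; and a pair of carbons, a methylene group on C6 and a methine carbon on C1 that bears the cyanomethyl group. C1 carries a methyl group and no hydrogen, while C6 and C4 carry one hydrogen each. Breaking both bonds frees N2 and N9 as dinitrogen `[N:9]#[N:2]`, in which N2-N9 is a triple bond. What remains is the six-membered ring of `C[C:1]1=[N:7][CH:4]=[CH:6]C[C@@H]1CC#N`, where C1-N7 rises to a double bond with the methyl group still on C1, C4-N7 drops to a single bond, and C6-C4 rises to a double bond with one hydrogen on each of its carbons. On geometries from B3LYP-D3(BJ)/def2-SVP throughout: electronic energies in the gas phase, with barriers from the reactant at its lowest located minimum. The barrier of this step: 7.2 kcal/mol at B3LYP-D3(BJ)/def2-SVP; 5.8 kcal/mol at B3LYP-D3(BJ)/def2-TZVP; the move, -1.4 kcal/mol. For that change the class's median is -1.3 kcal/mol over 376 steps computed alike; eight of ten lie between -1.5 kcal/mol and -1.1 kcal/mol; this step lies inside that span. For a next step of this class computed alike, add the class's median to its barrier at B3LYP-D3(BJ)/def2-SVP and allow 0.2 kcal/mol either way for the barrier at B3LYP-D3(BJ)/def2-TZVP: of the steps counted, eight of ten or more bear that out. If nothing is added, this step's barrier at B3LYP-D3(BJ)/def2-SVP is 1.4 kcal/mol off the one at B3LYP-D3(BJ)/def2-TZVP; once the median is added the distance is 0.1 kcal/mol (the sum: 5.9 kcal/mol): within the allowance. The 376 steps counted include this step.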